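`O=[c:1]1[o:5][c:9](-c2ccccc2)[n:6][n:7]1C(F)F`

A phenyl group sits on C9 and a difluoromethyl group on N7 of the reactant `O=[c:1]1[o:5][c:9](-c2ccccc2)[n:6][n:7]1C(F)F`, and C1 carries an exocyclic oxygen atom. The ring has five members, C1, O5, C9, N6 and N7, with N7 joined back to C1. As drawn, the reactant is neutral and bears no formal charges. The reaction as drawn is `O=[c:1]1[o:5][c:9](-c2ccccc2)[n:6][n:7]1C(F)F>>O=[C:1]=[O:5].FC(F)[N-:7][N+:6]#[C:9]c1ccccc1`. The step drawn here, read from left to right, is a loss of carbon dioxide from a 1,3,4-oxadiazol-2(3H)-one to a nitrile imine. C1 is a carbonyl carbon with two ring neighbours, O5 and N7, so each of its ring bonds leads to a heteroatom. C9 stands between O5 and N6 and holds the phenyl group as its third substituent. N6 bears no substituent; its ring neighbours are C9 and the second nitrogen atom, N7. The difluoromethyl group is attached at N7 and takes no part in the bonds that change. Two bonds of the ring break: C9-O5 and N7-C1. O5 parts from C9 and stays on C1, and N7 parts from C1 and stays on N6. The ring comes apart into two molecules, `O=[C:1]=[O:5]` and `FC(F)[N-:7][N+:6]#[C:9]c1ccccc1`. C1-O5 rises to a double bond, and C1 now bears two double bonds to oxygen. C9-N6 is drawn as a triple bond, with C9 still bearing the phenyl group. N6 now bears a formal positive charge and N7 a formal negative charge beside the difluoromethyl group. The bond between the two nitrogen atoms stands in the reactant and in the open-chain product alike. No bond forms between atoms that were apart in the reactant. Gas phase, electronic energies, barriers from the reactant at its lowest located minimum; the geometries come from B3LYP-D3(BJ)/def2-SVP. From B3LYP/def2-SVP to B3LYP-D3(BJ)/def2-SVP this step's barrier goes from 49.8 kcal/mol to 49.8 kcal/mol: by 0.0 kcal/mol. For that change the class's median is +0.1 kcal/mol over 83 steps computed alike; eight of ten lie between -0.2 kcal/mol and +0.2 kcal/mol; this step lies inside that span. The class's median move, +0.1 kcal/mol, is small: what counts on a next step of this class computed alike is the allowance: the barrier at B3LYP/def2-SVP with the median added came within 0.3 kcal/mol of the barrier at B3LYP-D3(BJ)/def2-SVP in eight of ten or more of these steps. On this step itself 49.8 kcal/mol with the median added gives 49.9 kcal/mol, 0.1 kcal/mol from the 49.8 kcal/mol at B3LYP-D3(BJ)/def2-SVP: within that allowance; with nothing added the two barriers lie 0.0 kcal/mol apart; this step is one of the 83 steps counted.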